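`C[N+:8](=[CH2:6])[C-:4](C(F)(F)F)[C:3](C)=[O:7]`

What has to be made and broken at C6-O7, N8-C6, C3-O7 and C4-C3 in `C[N+:8](=[CH2:6])[C-:4](C(F)(F)F)[C:3](C)=[O:7]>>C[N:8]1[CH2:6][O:7][C:3](C)=[C:4]1C(F)(F)F`? As drawn, from left to right, this step is a ring closure of an acyl azomethine ylide to a 4-oxazoline.

C6-O7 forms, and it is the one new bond, joining the methylene carbon C6 to the carbonyl oxygen O7. N8-C6 drops to a single bond, C3-O7 drops to a single bond, and C4-C3 rises to a double bond. Each of these three atom pairs stays bonded, and no bond is broken outright.

What does the reactant carry at these atoms? N8 bears a formal positive charge and a methyl group, and C6 is a methylene end doubly bonded to it. C4, also bonded to N8, bears a formal negative charge and the trifluoromethyl group. C3 is the carbonyl carbon, bonded to C4 and bearing a methyl group.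

What does the product look like? In `C[C:3]1=[C:4](C(F)(F)F)[N:8](C)[CH2:6][O:7]1` no atom carries a formal charge. N8, C6, O7, C3 and C4 stand in that order in a five-membered ring, and C6 lies between the ring nitrogen and the ring oxygen.

Every barrier is taken from the reactant at its lowest located minimum; all barriers rest on electronic energies from B3LYP-D3(BJ)/def2-SVP; the structures are the gas-phase ones throughout, and a solvent model is laid on them in single-point calculations. In a conductor-like polarizable continuum model of acetonitrile this step's barrier is 4.9 kcal/mol; in the SMD (solvation model based on density) continuum model of acetonitrile it is 4.3 kcal/mol; the shift with the change of model is -0.6 kcal/mol. Looking at all 43 counted steps of this class, the barrier shifts by a median of -0.5 kcal/mol, in eight of ten steps by -0.7 kcal/mol to -0.4 kcal/mol; this step, itself counted, lies within that span. Turning to a further step of this class, its barrier in the conductor-like model of acetonitrile less 0.5 kcal/mol stands for the one in the SMD model of acetonitrile, the margin being 0.2 kcal/mol, the span's greatest distance from the median; the margin is on the shift alone, not on how true either model is. Carried out on this step, the rule gives 4.9 kcal/mol less 0.5 kcal/mol, that is 4.4 kcal/mol; in the SMD model of acetonitrile the calculation finds 4.3 kcal/mol; the two lie 0.1 kcal/mol apart, inside the margin; without the 0.5 kcal/mol of the rule the gap is 0.6 kcal/mol.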